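What can be trusted before any energy is named? Only the drawing, so start there: `C[C:1]1=[N+:2]([O-:6])CCC1.C/[CH:5]=[CH:8]/C=O>>C[C@@:1]12CCC[N:2]1[O:6][C@H:5](C)[C@H:8]2C=O`. In `C[C:1]1=[N+:2]([O-:6])CCC1`, C1 carries a methyl group and stands in a double bond to N2. N2 bears the formal positive charge and is bonded to O6, which bears the formal negative charge. C1 and N2 both belong to a five-membered ring, and three methylene groups complete it. In `C/[CH:5]=[CH:8]/C=O`, C5 carries a methyl group and C8 carries a formyl group.

The step drawn here, read from left to right, is a 1,3-dipolar cycloaddition of a nitrone to an alkene.

The structures on the two sides show what has to change. C1-C8 forms and O6-C5 forms. C1-N2 drops to a single bond, and C8-C5 drops to a single bond. The drawing stops there, and a sceptic asks next for the height of the barrier. That question is incomplete until it also asks at which level.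

The saddle point and the minima on both sides were optimised at B3LYP-D3(BJ)/def2-SVP. The saddle point found there is exo, with the formyl group s-trans to the reacting C8-C5 double bond. Every other level here is a single point on those geometries. How high is the barrier at the geometry's own level, and what does each single point give?

Here the level is B3LYP-D3(BJ)/def2-SVP in the gas phase, energies are told in electronic energy and a barrier is measured from the separated molecules, save where something else is named. The geometry's own level has a barrier that comes to 5.5 kcal/mol in electronic energy above the separated molecules at B3LYP-D3(BJ)/def2-SVP in the gas phase. The first single point gives a barrier that comes to 16.1 kcal/mol in electronic energy above the separated molecules at B3LYP/6-31G(d)//B3LYP-D3(BJ)/def2-SVP in the gas phase. The second, which keeps the basis set of the geometry's own level, gives a barrier that comes to 16.1 kcal/mol in electronic energy above the separated molecules at B3LYP/def2-SVP//B3LYP-D3(BJ)/def2-SVP in the gas phase. A third single point, with another functional and another basis set, gives a barrier that comes to 8.6 kcal/mol in electronic energy above the separated molecules at PBE0-D3(BJ)/def2-TZVP//B3LYP-D3(BJ)/def2-SVP in the gas phase. The fourth, with yet another functional, gives a barrier that comes to 6.6 kcal/mol in electronic energy above the separated molecules at ωB97X-D/def2-SVP//B3LYP-D3(BJ)/def2-SVP in the gas phase.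

What about the far end of the step, where the product stands? The same question has to be put there, level by level. The geometry's own level assigns the step a -20.3 kcal/mol reaction energy in electronic energy between the separate, relaxed molecules of the two sides at B3LYP-D3(BJ)/def2-SVP in the gas phase. The first single point assigns it a -11.6 kcal/mol reaction energy in electronic energy between the separate, relaxed molecules of the two sides at B3LYP/6-31G(d)//B3LYP-D3(BJ)/def2-SVP in the gas phase. The second assigns it a -10.8 kcal/mol reaction energy in electronic energy between the separate, relaxed molecules of the two sides at B3LYP/def2-SVP//B3LYP-D3(BJ)/def2-SVP in the gas phase. The third assigns it a -20.9 kcal/mol reaction energy in electronic energy between the separate, relaxed molecules of the two sides at PBE0-D3(BJ)/def2-TZVP//B3LYP-D3(BJ)/def2-SVP in the gas phase. The fourth assigns it a -27.6 kcal/mol reaction energy in electronic energy between the separate, relaxed molecules of the two sides at ωB97X-D/def2-SVP//B3LYP-D3(BJ)/def2-SVP in the gas phase.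

One thing remains to be asked of the barriers: what is the size of the shift, counted against the geometry's own level?

From B3LYP-D3(BJ)/def2-SVP to B3LYP/6-31G(d)//B3LYP-D3(BJ)/def2-SVP the barrier, counted from the separated molecules, rises by 10.6 kcal/mol; both barriers are in electronic energy in the gas phase. For the second single point, from B3LYP-D3(BJ)/def2-SVP to B3LYP/def2-SVP//B3LYP-D3(BJ)/def2-SVP the barrier, counted from the separated molecules, rises by 10.6 kcal/mol; both barriers are in electronic energy in the gas phase. For the third, from B3LYP-D3(BJ)/def2-SVP to PBE0-D3(BJ)/def2-TZVP//B3LYP-D3(BJ)/def2-SVP the barrier, counted from the separated molecules, rises by 3.1 kcal/mol; both barriers are in electronic energy in the gas phase.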